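What happens to the atoms in `C[C:7](=O)[O:9]/[C:6](C)=[N:5]/C1CCCC1>>C[C:7](=O)[N:5](C1CCCC1)[C:6](C)=[O:9]`, and what barrier does the calculation give for it?

N5-C7 has to be made and O9-C7 has to be broken. As drawn, from left to right, this step is a Mumm rearrangement. Start with the reactant, `C[C:7](=O)[O:9]/[C:6](C)=[N:5]/C1CCCC1`, and read along its chain of reacting atoms. C7 is a carbonyl carbon: it carries a methyl group, a doubly bonded oxygen that bears no label, and a single bond to O9. C7, its methyl group and that oxygen form an acetyl group, held by O9. O9 has two neighbours, C7 and C6, and bears no hydrogen. C6 carries O9 by a single bond, a methyl group of its own, and a double bond to N5. N5 has two neighbours as drawn, C6 and the cyclopentyl group, and bears no hydrogen. The cyclopentyl ring is a saturated ring of five carbons, drawn alike on the two sides of the arrow. No atom in the reactant bears a formal charge. C7 and N5 are not bonded in the reactant, and three bonds separate them, along the chain through O9 and C6. In the product, `C[C:7](=O)[N:5](C1CCCC1)[C:6](C)=[O:9]`, N5-C7 is the new bond, and O9-C7 is lost. C6-O9 rises to a double bond and C6-N5 drops to a single bond. N5 now bears three carbons: C6, C7 and the ring carbon. O9 is a carbonyl oxygen on C6, with that single neighbour. C6 and C7 each keep their methyl group.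

Gas phase, electronic energies, barriers from the reactant at its lowest located minimum; the geometries come from B3LYP-D3(BJ)/def2-SVP. Between B3LYP/def2-SVP and B3LYP-D3(BJ)/def2-SVP this step's barrier moves by -2.6 kcal/mol: from 19.1 kcal/mol to 16.5 kcal/mol. That move has a median of -0.9 kcal/mol in its class (96 steps computed alike) and runs from -1.9 kcal/mol to +0.3 kcal/mol in eight of ten: this step lies under the lower end of that span. Add the class's median to a barrier at B3LYP/def2-SVP: in eight of ten or more of these steps the sum lay within 1.2 kcal/mol of the barrier at B3LYP-D3(BJ)/def2-SVP; on a next step of the class allow for as much. On this step itself 19.1 kcal/mol with the median added gives 18.2 kcal/mol, 1.7 kcal/mol from the 16.5 kcal/mol at B3LYP-D3(BJ)/def2-SVP: outside that allowance; without the median added the miss is 2.6 kcal/mol; this step is itself among the 96 steps counted.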